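Which bonds change when this amine borane meets this ketone, and how high is the barrier to that change?

Let us begin with the reaction as drawn: `[BH3-:1][NH3+:5].COc1ccccc1[C:9](C(F)F)=[O:4]>>[BH2:1][NH2:5].COc1ccccc1[C@@H:9](C(F)F)[OH:4]`.

As drawn, from left to right, this step is a transfer of two hydrogens from an amine borane to a carbonyl group.

Take the amine borane, `[BH3-:1][NH3+:5]`, atom by atom. B1 is bonded to N5. B1 bears three hydrogens and a formal negative charge, and N5 bears three hydrogens and a formal positive charge. Of these hydrogens, two move: call them H1 on B1 and H5 on N5.

The ketone, `COc1ccccc1[C:9](=[O:4])C(F)F`, has its carbonyl group at C9 and O4, joined by a double bond. C9 bears two further groups. One is a difluoromethyl group, whose carbon holds two fluorines and one hydrogen. The other is a benzene ring, with a methoxy group on the ring carbon next to the one bonded to C9. O4 bears nothing beyond C9, and C9 bears no hydrogen.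

Now the changes, read off the labels. On the amine borane, B1-H1 breaks and H5-N5 breaks. On the ketone, H1-C9 forms and H5-O4 forms. The hydrogen from boron thus ends on the carbonyl carbon, and the hydrogen from nitrogen ends on the carbonyl oxygen. C9-O4 drops to a single bond.

One product is the alcohol `COc1ccccc1[C@H:9]([OH:4])C(F)F`, in which C9 now bears the former H1 and a hydroxyl group, and is drawn with one definite configuration. The other is `[BH2:1][NH2:5]`, with two hydrogens each on B1 and N5 and no formal charges as drawn.

Electronic energies in the gas phase, barriers from the complex of the two partners; both levels on geometries from B3LYP-D3(BJ)/def2-SVP.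

The two molecules first bind to a complex that lies 10.4 kcal/mol below them at B3LYP/def2-SVP; from the separated molecules the saddle point stands at 1.3 kcal/mol: the barriers here count from the complex, where the climb starts.

Keep basis-set superposition in mind: with a double-zeta basis, partners that sit close use each other's basis functions, so the complex and the saddle point both come out a few kcal/mol too low relative to the separated molecules.

11.7 kcal/mol at B3LYP/def2-SVP, 9.7 kcal/mol at B3LYP-D3(BJ)/def2-SVP: this step's barrier moves by -2.0 kcal/mol between the two.

The class's own record, 155 steps computed alike: a median move of -1.3 kcal/mol, eight of ten from -2.3 kcal/mol to -0.7 kcal/mol: this step lies inside that span.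

In eight of ten or more of these steps the class's median, added to the barrier at B3LYP/def2-SVP, gave the barrier at B3LYP-D3(BJ)/def2-SVP to within 1.0 kcal/mol: on a next step of the class computed alike allow for that much.

For this step too the sum came within the allowance: 10.4 kcal/mol, 0.7 kcal/mol from its barrier at B3LYP-D3(BJ)/def2-SVP; taken as it is, the barrier at B3LYP/def2-SVP misses that at B3LYP-D3(BJ)/def2-SVP by 2.0 kcal/mol; this step is itself among the 155 steps counted.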